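`O=C(C(F)(F)F)[C:7]1=[CH:5][CH2:2][S:6](=O)(=O)[CH2:1]1`

The five-membered ring of the reactant holds a sulfonyl group at S6, flanked by the methylene carbons C1 and C2, and a trifluoroacetyl group on the alkene carbon C7: `O=C(C(F)(F)F)[C:7]1=[CH:5][CH2:2][S:6](=O)(=O)[CH2:1]1>>O=C(C(F)(F)F)[C:7]([CH:5]=[CH2:2])=[CH2:1].O=[S:6]=O`. The step drawn here, read from left to right, is a cheletropic loss of sulfur dioxide from a 3-sulfolene to a diene. The ring runs from S6 through C1, C7, C5 and C2 and back to S6. S6 carries two oxygen atoms and has C1 and C2 as its carbon neighbours. C1 and C2 each bear two hydrogens. C5 bears one hydrogen and shares the ring's carbon-carbon double bond with C7. C7 bears no hydrogen: its three neighbours are C1, C5 and the ketone carbon, which in turn carries the carbonyl oxygen and the trifluoromethyl group. The acyl substituent therefore stands on one end of the alkene, with C1 attached to that same carbon, whereas C2 is attached to the other end, C5. The two carbons bonded to sulfur thus differ in their surroundings. Two bonds break in this step: C1-S6 and C2-S6. S6 departs with both of its oxygen atoms as sulfur dioxide, `O=S=O`. C5-C7 drops to a single bond, while C2-C5 and C7-C1 each rise to a double bond. The bonds of the trifluoroacetyl group stay as drawn on both sides. The organic product, `[CH2:2]=[CH:5][C:7](=[CH2:1])C(=O)C(F)(F)F`, is an open-chain diene with C1 and C2 as its terminal methylene carbons and the trifluoroacetyl group on the inner carbon C7. Counted from the reactant at its lowest located minimum: electronic energies, gas phase, geometries from B3LYP-D3(BJ)/def2-SVP throughout. From M06-2X/def2-TZVP to ωB97M-V/def2-TZVP this step's barrier goes from 30.6 kcal/mol to 33.1 kcal/mol: by +2.5 kcal/mol. Of its class 477 steps are computed alike: for them that move has a median of +2.1 kcal/mol, and eight of ten lie between +1.7 kcal/mol and +2.7 kcal/mol: this step lies inside that span. In eight of ten or more of these steps the class's median, added to the barrier at M06-2X/def2-TZVP, gave the barrier at ωB97M-V/def2-TZVP to within 0.6 kcal/mol: on a next step of the class computed alike allow for that much. Tried on this step: 32.7 kcal/mol expected, 33.1 kcal/mol found at ωB97M-V/def2-TZVP: off by 0.4 kcal/mol, inside the allowance.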